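How high is the barrier of the step `[CH:5]#[N+:7][CH2-:2].COC[C:9]1=[CH:8]CCCC1>>COC[C@:9]12CCCC[C@H:8]1[CH2:2][N:7]=[CH:5]2`, and how far does that number differ from one level of theory to another?

In `[CH:5]#[N+:7][CH2-:2]`, C5 is a terminal carbon with one hydrogen, triple-bonded to N7, which bears the formal positive charge. N7 also carries C2, a methylene end with the formal negative charge. In `COC[C:9]1=[CH:8]CCCC1`, the double bond of the six-membered ring runs between C9 and C8: C9 bears the methoxymethyl group and C8 bears one hydrogen. Two bonds form, C5-C9 and C2-C8, and C9-C8 drops to a single bond. The product has a five-membered ring of C9, C8, C2, N7 and C5, fused to the six-membered ring, with the methoxymethyl group on C9 at the ring fusion and a double bond between N7 and C5.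

The step drawn here, read from left to right, is a 1,3-dipolar cycloaddition of a nitrile ylide to an alkene.

The saddle point and the minima on both sides were optimised at B3LYP-D3(BJ)/def2-SVP, and every other level here is a single point on those geometries. What barrier and reaction energy belong to that level, and what does each of the others give?

Energies are given in electronic energy at B3LYP-D3(BJ)/def2-SVP in the gas phase and a barrier is counted from the separated molecules, unless something else is named. The calculation gives the step a barrier that comes to 9.0 kcal/mol in electronic energy above the separated molecules at B3LYP-D3(BJ)/def2-SVP in the gas phase. For the change from left to right it finds a reaction energy that comes to -67.1 kcal/mol in electronic energy between the separate, relaxed molecules of the two sides at B3LYP-D3(BJ)/def2-SVP in the gas phase.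

What do the two levels that change the basis set alone give? The first answer is a barrier that comes to 7.4 kcal/mol in electronic energy above the separated molecules at B3LYP-D3(BJ)/6-31G(d)//B3LYP-D3(BJ)/def2-SVP in the gas phase, paired with a reaction energy that comes to -69.5 kcal/mol in electronic energy between the separate, relaxed molecules of the two sides at B3LYP-D3(BJ)/6-31G(d)//B3LYP-D3(BJ)/def2-SVP in the gas phase. Going from B3LYP-D3(BJ)/def2-SVP to B3LYP-D3(BJ)/6-31G(d)//B3LYP-D3(BJ)/def2-SVP, in electronic energy in the gas phase, lowers the barrier, counted from the separated molecules, by 1.6 kcal/mol. The second answer is a barrier that comes to 11.1 kcal/mol in electronic energy above the separated molecules at B3LYP-D3(BJ)/def2-TZVP//B3LYP-D3(BJ)/def2-SVP in the gas phase, paired with a reaction energy that comes to -61.1 kcal/mol in electronic energy between the separate, relaxed molecules of the two sides at B3LYP-D3(BJ)/def2-TZVP//B3LYP-D3(BJ)/def2-SVP in the gas phase. Going from B3LYP-D3(BJ)/def2-SVP to B3LYP-D3(BJ)/def2-TZVP//B3LYP-D3(BJ)/def2-SVP, in electronic energy in the gas phase, raises the barrier, counted from the separated molecules, by 2.1 kcal/mol.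

Three levels remain, each with another functional, and two of them share one basis set. What do these three give? Of that pair, one has a barrier that comes to 10.7 kcal/mol in electronic energy above the separated molecules at M06-2X/6-311+G(d,p)//B3LYP-D3(BJ)/def2-SVP in the gas phase, alongside a reaction energy that comes to -71.8 kcal/mol in electronic energy between the separate, relaxed molecules of the two sides at M06-2X/6-311+G(d,p)//B3LYP-D3(BJ)/def2-SVP in the gas phase. Going from B3LYP-D3(BJ)/def2-SVP to M06-2X/6-311+G(d,p)//B3LYP-D3(BJ)/def2-SVP, in electronic energy in the gas phase, raises the barrier, counted from the separated molecules, by 1.7 kcal/mol. The other of the pair has a barrier that comes to 11.9 kcal/mol in electronic energy above the separated molecules at ωB97X-D/6-311+G(d,p)//B3LYP-D3(BJ)/def2-SVP in the gas phase, alongside a reaction energy that comes to -73.6 kcal/mol in electronic energy between the separate, relaxed molecules of the two sides at ωB97X-D/6-311+G(d,p)//B3LYP-D3(BJ)/def2-SVP in the gas phase. Going from B3LYP-D3(BJ)/def2-SVP to ωB97X-D/6-311+G(d,p)//B3LYP-D3(BJ)/def2-SVP, in electronic energy in the gas phase, raises the barrier, counted from the separated molecules, by 2.9 kcal/mol. The remaining level has a barrier that comes to 12.0 kcal/mol in electronic energy above the separated molecules at ωB97M-V/def2-TZVP//B3LYP-D3(BJ)/def2-SVP in the gas phase, alongside a reaction energy that comes to -72.8 kcal/mol in electronic energy between the separate, relaxed molecules of the two sides at ωB97M-V/def2-TZVP//B3LYP-D3(BJ)/def2-SVP in the gas phase. Going from B3LYP-D3(BJ)/def2-SVP to ωB97M-V/def2-TZVP//B3LYP-D3(BJ)/def2-SVP, in electronic energy in the gas phase, raises the barrier, counted from the separated molecules, by 3.0 kcal/mol.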